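`O=C[C@H]1[C@H](c2ccccc2)[C@@H:7]2[C:3](=O)[O:8][C@H:9]1[CH:2]=[CH:1]2`

The bonds that have to change are C7-C3, C9-O8, C7-C1, C2-C9, O8-C3 and C1-C2, all labelled in this reaction: `O=C[C@H]1[C@H](c2ccccc2)[C@@H:7]2[C:3](=O)[O:8][C@H:9]1[CH:2]=[CH:1]2>>O=[C:3]=[O:8].O=C[C@H]1[C@H](c2ccccc2)[CH:7]=[CH:1][CH:2]=[CH:9]1`. The step drawn here, read from left to right, is a retro-Diels-Alder loss of carbon dioxide from the bicyclic adduct of a 2-pyrone and an alkene.

The reactant, `O=C[C@H]1[C@H](c2ccccc2)[C@H:7]2[CH:1]=[CH:2][C@@H:9]1[O:8][C:3]2=O`, is a framework of three six-membered rings that share the bridgehead carbons C7 and C9, and each bridgehead bears one hydrogen. Three two-atom bridges run between these bridgeheads. One is the ester bridge: C3 carries the carbonyl oxygen and is bonded to C7, and O8 is bonded to C3 and C9. Another is the alkene bridge, in which C1 and C2 each bear one hydrogen, with C1 bonded to C7 and C2 bonded to C9. The remaining bridge is a saturated pair of unlabelled carbons, each bearing one hydrogen. The carbon of this pair bonded to C7 carries the phenyl group, and the carbon bonded to C9 carries the aldehyde group.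

C7-C3 breaks and C9-O8 breaks. O8-C3 rises to a double bond, and C3 then bears two double bonds to oxygen. C7-C1 rises to a double bond, C2-C9 rises to a double bond, and C1-C2 drops to a single bond. The step links no pair of atoms that were unbonded in the reactant. The two atoms of the ester bridge leave as `O=C=O`. The molecule left over, `O=C[C@@H]1[CH:9]=[CH:2][CH:1]=[CH:7][C@H]1c1ccccc1`, is a lone six-membered carbon ring, and what is new in it is the run of four carbons C7, C1, C2 and C9 with its two double bonds, each of these atoms bearing one hydrogen. The unlabelled pair keep their hydrogens, the phenyl group and the aldehyde group.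

Counted from the reactant at its lowest located minimum; in this class one molecule passes through the saddle point; all at B3LYP-D3(BJ)/def2-SVP, geometries and harmonic frequencies too, as an ideal gas at 298.15 K and 1 atm. Added here are the changes in zero-point energy and thermal enthalpy and the entropy term, which is minus the temperature times the change in entropy. 32.7 kcal/mol in electronic energy, 29.5 kcal/mol in free energy: a correction of -3.2 kcal/mol. By itself the entropy term is -1.0 kcal/mol: on one molecule's way to the saddle point, translation and nearly all rotation stay as they were. Over 59 counted reactions of the class: a median of -3.1 kcal/mol, -3.6 kcal/mol to -2.7 kcal/mol for four in five; here it lies inside that range. What to try on a further reaction of the class: take off 3.1 kcal/mol, allow a margin of 0.5 kcal/mol; at least four cases in five stayed inside that. 32.7 kcal/mol less 3.1 kcal/mol leaves 29.6 kcal/mol; computed: 29.5 kcal/mol; the gap, 0.1 kcal/mol, lies inside the margin.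

How often such an estimate holds was counted on some computed cases of the class; for further cases it may hold less often.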